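In the reaction `c1coc([C:6](/[CH:4]=[CH:1]\[CH:10]=[CH2:8])=[C:7]=[O:5])n1>>c1coc([C:6]2=[CH:4][CH:1]=[CH:10][CH2:8][C:7]2=[O:5])n1`, an oxazole ring, joined through its carbon between oxygen and nitrogen, sits on C6, and C6 is doubly bonded to C7, the ketene carbon that carries O5. As drawn, from left to right, this step is a six-electron ring closure of a dienylketene to a cyclohexa-2,4-dienone. The reactant is an open-chain ketene with two substituents on C6: the oxazole ring and a dienyl chain. That chain runs through C4, C1 and C10 to C8, a terminal methylene carbon. Its two double bonds are C4-C1, drawn cis, and C10-C8, with the single bond C1-C10 between them. The product is a six-membered carbocyclic ketone, and the oxazole ring stands on the ring carbon next to the carbonyl carbon. The new bond is C7-C8, which joins the ketene carbon to the methylene end of the chain, and no bond breaks. C7-C6 drops to a single bond, C4-C1 drops to a single bond, and C10-C8 drops to a single bond. C6-C4 rises to a double bond, and C1-C10 rises to a double bond. In the product, C7 is the carbonyl carbon with O5 as its oxygen, and C8 is a ring methylene between C7 and C10. All energies are electronic energies in the gas phase; the two levels differ in how the energy is computed, not in the structures: the geometries are those of B3LYP-D3(BJ)/def2-SVP; each reaction energy is taken between the reactant and the product, each at its lowest located minimum. This step's reaction energy reads -27.1 kcal/mol at B3LYP-D3(BJ)/def2-SVP and -23.9 kcal/mol at B3LYP-D3(BJ)/def2-TZVP: the reaction energy shifts by +3.2 kcal/mol. Among the 127 steps counted for this class, the median shift is +3.3 kcal/mol, with eight of ten between +2.5 kcal/mol and +4.2 kcal/mol; this step, one of those counted, lies inside that span. With a further step of this class in hand, the class's rule gives that step's reaction energy at B3LYP-D3(BJ)/def2-TZVP as the one at B3LYP-D3(BJ)/def2-SVP plus 3.3 kcal/mol, allowing 0.9 kcal/mol (how far that span reaches from its median); what the margin covers is the shift's spread among the counted steps, not the error of either level. Applied to this step, the rule turns -27.1 kcal/mol into -23.8 kcal/mol (plus 3.3 kcal/mol), where B3LYP-D3(BJ)/def2-TZVP gives -23.9 kcal/mol; the difference, 0.1 kcal/mol, is inside the margin.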